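`CC(=O)[CH:9]=[N+:2]=[N-:8].CCO[C:7]1=[CH:5]CCC1`

Let us start with the groups. An acetyl group and a hydrogen sit on C9, the carbon end of the diazo unit, and N8 is its terminal nitrogen. On the other partner, an ethoxy group sits on C7, and C7 is joined by its double bond to C5, which carries a hydrogen; both atoms belong to a five-membered carbocycle. Here is the step as we draw it: `CC(=O)[CH:9]=[N+:2]=[N-:8].CCO[C:7]1=[CH:5]CCC1>>CCO[C@@:7]12CCC[C@@H:5]1[C@H:9](C(C)=O)[N:2]=[N:8]2`

As drawn, from left to right, this step is a 1,3-dipolar cycloaddition of a diazo compound to an alkene.

Reading the two sides, we see that two bonds form, C9-C5 and N8-C7. C9-N2 drops to a single bond, and C5-C7 drops to a single bond. In the product, C9, N2, N8, C7 and C5 make up a new five-membered ring, which shares C5-C7 with the carbocycle.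

The saddle point and the minima on both sides were optimised at B3LYP-D3(BJ)/def2-SVP, and the calculation finds a ring of five reacting atoms at that saddle point. It is s-trans: the oxygen of the carbonyl group on C9 lies on the side of its bond to C9 away from the double bond C9-N2. The other two levels are single points on those geometries. How high is the barrier at the geometry's own level? What does each of the other levels give for this same saddle point?

Energies are given in electronic energy at B3LYP-D3(BJ)/def2-SVP in the gas phase and a barrier is counted from the separated molecules, unless something else is named. For the geometry's own level we write down a barrier that comes to 18.2 kcal/mol above the separated molecules, in electronic energy at B3LYP-D3(BJ)/def2-SVP in the gas phase. The first single point gives a barrier that comes to 27.1 kcal/mol above the separated molecules, in electronic energy at B3LYP/6-31G(d)//B3LYP-D3(BJ)/def2-SVP in the gas phase. Beside it goes the second single point, with a barrier that comes to 21.6 kcal/mol above the separated molecules, in electronic energy at ωB97X-D/def2-SVP//B3LYP-D3(BJ)/def2-SVP in the gas phase.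

What about the two ends of the step? The geometry's own level has a -23.8 kcal/mol reaction energy between the separate, relaxed molecules of the two sides, in electronic energy at B3LYP-D3(BJ)/def2-SVP in the gas phase. On the same geometries we then note a -16.9 kcal/mol reaction energy between the separate, relaxed molecules of the two sides, in electronic energy at B3LYP/6-31G(d)//B3LYP-D3(BJ)/def2-SVP in the gas phase. The last entry in this column is a -31.7 kcal/mol reaction energy between the separate, relaxed molecules of the two sides, in electronic energy at ωB97X-D/def2-SVP//B3LYP-D3(BJ)/def2-SVP in the gas phase.

How far does each single-point barrier lie from the number at the geometry's own level? Taking the levels in the same order, in electronic energy in the gas phase, the change from B3LYP-D3(BJ)/def2-SVP to B3LYP/6-31G(d)//B3LYP-D3(BJ)/def2-SVP raises the barrier, counted from the separated molecules, by 8.9 kcal/mol. For the remaining level, in electronic energy in the gas phase, the change from B3LYP-D3(BJ)/def2-SVP to ωB97X-D/def2-SVP//B3LYP-D3(BJ)/def2-SVP raises the barrier, counted from the separated molecules, by 3.4 kcal/mol.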